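Look for the ring of four reacting atoms at the saddle point of this reaction: `C[C:9](O)=[O:6].[H]/N=[C:5](\N)[N:7](C)N>>[H]/N=[C:5](\N)[O:6][C:9](C)(O)[N:7](C)N`. On the left, C9 is the carbonyl carbon of the acid `C[C:9](=[O:6])O` and O6 is its carbonyl oxygen. In the partner `[H]/N=[C:5](\N)[N:7](C)N`, C5 carries an imine nitrogen and an amino group, and it is bonded to N7, which bears a methyl group and a second amino group. On the right, C5 is bonded to O6 and N7 is bonded to C9, which also holds a methyl group and a hydroxyl group. I read that as an exchange of partners: N7-C9 forms, C5-O6 forms, N7-C5 breaks, and C9-O6 drops to a single bond. Those four bonds are the sides of the ring.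

The saddle point and the minima on both sides were optimised at B3LYP-D3(BJ)/def2-SVP, in the gas phase; every other level here is a single point on those geometries. Anyone planning this reaction has two plain questions. How high is the barrier? And how far does the number differ from level to level?

Barriers are counted from the separated molecules; unless something else is named they are given in electronic energy, in the gas phase, at B3LYP-D3(BJ)/def2-SVP. This exchange of partners faces a barrier in electronic energy above the separated molecules at B3LYP-D3(BJ)/def2-SVP in the gas phase that comes to 38.3 kcal/mol. One single point on those geometries gives a barrier in electronic energy above the separated molecules at B3LYP/def2-SVP//B3LYP-D3(BJ)/def2-SVP in the gas phase that comes to 46.7 kcal/mol. The second single point on the same structures yields a barrier in electronic energy above the separated molecules at M06-2X/def2-TZVP//B3LYP-D3(BJ)/def2-SVP in the gas phase that comes to 39.6 kcal/mol.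

Now the differences, in the same order. What does the dispersion term do to this barrier? At B3LYP-D3(BJ)/def2-SVP, in electronic energy, the D3(BJ) dispersion term lowers the barrier, counted from the separated molecules, by 8.4 kcal/mol. And the second single point, set beside the level of the geometries? Set against B3LYP-D3(BJ)/def2-SVP, M06-2X/def2-TZVP//B3LYP-D3(BJ)/def2-SVP raises the barrier, counted from the separated molecules, by 1.3 kcal/mol, both in electronic energy in the gas phase.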